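`Fc1c(F)c(F)c([C@@:3]23[CH:1]=[CH:11][C@@H:4]([CH:9]=[CH:10]2)[CH2:6][CH2:2]3)c(F)c1F>>Fc1c(F)c(F)c(-[c:3]2[cH:1][cH:11][cH:4][cH:9][cH:10]2)c(F)c1F.[CH2:6]=[CH2:2]`

`c1coc([C@@:3]23[CH:1]=[CH:11][C@@H:4]([CH:9]=[CH:10]2)[CH2:6][CH2:2]3)c1>>c1coc(-[c:3]2[cH:1][cH:11][cH:4][cH:9][cH:10]2)c1.[CH2:6]=[CH2:2]`

Taken from left to right as drawn, each of the two reactions is a retro-Diels-Alder loss of an alkene from a bicyclooctadiene to an arene.

One group is changed between the two structures: the pentafluorophenyl member carries a pentafluorophenyl ring on C3 where the 2-furyl member carries a 2-furyl ring, attached through the furan carbon next to oxygen. On the left-hand side of each reaction stands one molecule, a bicyclooctadiene with C3 and C4 as its two bridgeheads. Three bridges join these atoms: C1 and C11 linked by a double bond, C10 and C9 linked by a double bond, and the saturated pair C2 and C6. On the right-hand side stand two molecules: an arene, in which C3, C1, C11, C4, C9 and C10 form a six-membered ring, and ethene, made of C6 and C2. The bond changes are the same in both members. Two bonds break: C3-C2 and C4-C6. C6-C2, single on the left, is double on the right. C1-C11 and C9-C10, double on the left, are ring bonds of the arene on the right, as are C3-C1, C3-C10, C11-C4 and C4-C9, single on the left. C3 is a saturated carbon with four carbon neighbours on the left-hand side and an arene ring carbon on the right-hand side. The changed group sits directly on C3 on both sides, so it stands on an atom whose bonds change, at one end of the broken C3-C2.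

Which member has the lower, that is the more negative, reaction energy is said only for differences above 1.0 kcal/mol; in the solvent model no structure is relaxed again: reactants and products stand as optimised in the gas phase; what is compared throughout is the electronic reaction energy at B3LYP-D3(BJ)/def2-SVP; right-hand side less left-hand side, taken between the separate, relaxed molecules of the two sides: that is either member's reaction energy. Taken in the gas phase, the reaction energy is -7.6 kcal/mol in the pentafluorophenyl member's case and -8.6 kcal/mol in the 2-furyl member's, 1.0 kcal/mol from each other: no lower member is named. For the reaction energy in a conductor-like polarizable continuum model of acetonitrile the calculation returns -8.6 kcal/mol for the pentafluorophenyl member and -9.9 kcal/mol for the 2-furyl member; the 2-furyl member's reaction energy is the lower of the two, by 1.3 kcal/mol. The difference, the 2-furyl member's reaction energy less the pentafluorophenyl member's, is what a formal exchange would cost or give: the 2-furyl member's reaction forwards together with the pentafluorophenyl member's backwards. From the gas phase to the conductor-like model of acetonitrile, -1.0 kcal/mol is the shift of the pentafluorophenyl member's reaction energy and -1.3 kcal/mol that of the 2-furyl member's: the difference goes from -1.0 kcal/mol to -1.3 kcal/mol, a change of 0.3 kcal/mol. The count for this class covers 62 pairs built from 62 reactions: signs aside, the median is 1.3 kcal/mol for a reaction energy's shift and 0.2 kcal/mol for a difference's change, and 0.5 kcal/mol bounds the change in eight pairs out of ten; a lower member can be named in the gas phase in 26 pairs: in the conductor-like model of acetonitrile the same member is lower in 22, the other in none, and the call is too close in 4; this pair is one of the pairs counted for the class. For one more pair from the class, the difference in the gas phase serves as the estimate in the conductor-like model of acetonitrile, to within 0.5 kcal/mol eight times out of ten; in 22 of the 26 ranked pairs the lower member stays the same; a difference changes by 0.2 kcal/mol in the median, a reaction energy on its own shifts by 1.3 kcal/mol: at least twice as much; agreement between the two settings is counted; the accuracy of the continuum model is a separate matter. Held against that rule, this pair's difference changes by 0.3 kcal/mol, within the rule's 0.5 kcal/mol; no ranking can be given in the gas phase; in the conductor-like model of acetonitrile the 2-furyl member is the lower.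

How often such an estimate holds was counted on some computed cases of the class; for further cases it may hold less often.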